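The two rings, the methoxy group, the benzoxazole with its acid group and the chlorine all stay the same on both sides of this step.

`c1([c:6]([C:1](=[O:4])[NH:7][c:5]2c(-c3nc4c(cccc4C(O)=O)o3)cccc2OC)[cH:3]ccn1)Cl`

The labels tell you where to look: C1 carries O4 and the pyridine carbon C6, N7 carries H7 and the ring carbon C5, and the bond C1-N7 is the moving part. What kind of step is this? No bond forms or breaks: this is a rotation around the carbon-nitrogen bond of an N-aryl amide. Now follow O4 as you turn that bond. The side of O4 is held by C5 at the outset and by H7 at the finish. Where do the numbers come from? The source of both geometries and energies is a neural network potential, OrbMol v2.

The forecaster saw the kind of step, the drawing and a short note on the start, and no number. The forecaster took the main cost to be the lost overlap of the nitrogen lone pair with the carbonyl, and began from the price of a simple secondary amide. The aryl ring on N7, turned aside by its two ortho groups, was judged a weak competitor for that lone pair, while the electron-poor chloropyridine was thought to strengthen the amide resonance a little and to have little conjugation of its own to lose. Strain at the outset and the bare gas-phase setting were taken to trim the barrier somewhat. The finish was placed above the outset, with the two rings crowding each other and H7 perhaps losing contact with the benzoxazole nitrogen or the methoxy oxygen, while offset stacking of the rich and poor rings won part of that cost back. At the top, the forecaster pictured C1-N7 giving up its partial double-bond character and stretching.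

OrbMol v2 was built to copy ωB97M-V in def2-TZVPD. Begin with the axis itself. At the top C1-N7 reads 1.44 Å; it is 1.37 Å at the outset and 1.38 Å at the finish. The forecast of 1.44 Å for the axis at the saddle point met the computed value. The total of the bond angles around N7 reads about 345° at the top, against 352° at the outset and 358° at the finish. How does the turn run? The torsion O4-C1-N7-C5 runs from about 10° through -75° at the top to about 180°. At the top the torsion angle O4-C1-N7-H7 comes to 60°; it is about 155° at the outset and about 20° at the finish. At the top both groups on N7 lean toward O4, one on each face of the carbonyl plane. Does the rest of the molecule sit still? The group joined through C5-N7 turns as well, and C1-C6 turns as well on the way. The twist about C1-C6 (zero when flat) reads about 25° at the top, against about 90° at the outset and about 55° at the finish. At the top C1-C6 is 1.50 Å; it is 1.51 Å at the outset and 1.50 Å at the finish. What does all this cost? Numbers mean gas-phase electronic energy, measured from the starting minimum. The path crosses a saddle point 12.1 kcal/mol above the start. One starting conformer stands behind the barrier. The forecast of 16.5 kcal/mol for the barrier lay 4.4 kcal/mol too high. The same saddle point asks 10.3 kcal/mol for the reverse step. The second minimum sits 1.8 kcal/mol above the first. The guess of 4.0 kcal/mol for end minus start proved 2.2 kcal/mol too high. Just one of the two paths over the top was followed.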